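This case starts from two small partners, and the drawn structures already say which groups stand at the reacting atoms. The nitrone `C[C:3]1=[N+:6]([O-:4])CCC1` is a ring of five atoms. In it, C3 carries a methyl group and is double-bonded to N6, which bears a formal positive charge. O4 is bonded to N6 and bears a formal negative charge. Three methylene groups complete the ring between N6 and C3. The alkene `C/[CH:2]=[CH:1]\[N+](=O)[O-]` has a methyl group on C2 and a nitro group on C1, and these two carbons are joined by a double bond.

The step as drawn joins the two partners: `C[C:3]1=[N+:6]([O-:4])CCC1.C/[CH:2]=[CH:1]\[N+](=O)[O-]>>C[C@:3]12CCC[N:6]1[O:4][C@H:2](C)[C@@H:1]2[N+](=O)[O-]`.

As drawn, from left to right, this step is a 1,3-dipolar cycloaddition of a nitrone to an alkene.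

Two bonds form, C3-C1 and O4-C2. The nitro-bearing carbon of the alkene thus goes to the methyl-bearing carbon of the nitrone, and the methyl-bearing carbon of the alkene goes to oxygen. C3-N6 drops to a single bond, and C1-C2 drops to a single bond. In the drawn product, C3 has no hydrogen, being bonded to its methyl group, a ring methylene, N6 and C1. N6 and O4 carry no formal charge there, and a new ring runs through C3, C1, C2, O4 and N6. The path treated here has the exo shape, with the nitro group as the reference group.

For what follows, unless the sentence names something else, read every energy as electronic energy at B3LYP-D3(BJ)/def2-SVP in the gas phase and every barrier as measured from the complex of the two partners. Throughout, the bond orders are of Wiberg's kind, in the IAO basis.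

The atoms to look at are C3 and C1, and O4 and C2. How far apart do these pairs stand partway along the path? 27% into the stretch of the path in which the bonds change, the electronic energy at B3LYP-D3(BJ)/def2-SVP in the gas phase stands at 8.6 kcal/mol above the complex of the two partners; C3-C1 is 2.62 Å long (bond order 0.09), O4-C2 is 2.14 Å long (0.23).

Where does the transition state lie? The transition state comes at 55% of the stretch of the path in which the bonds change.

How high does it stand? The climb comes out as a 14.7 kcal/mol barrier in electronic energy above the complex of the two partners at B3LYP-D3(BJ)/def2-SVP in the gas phase. Beside it stands a 13.8 kcal/mol barrier in electronic energy above the complex of the two partners at ωB97M-V/def2-TZVP//B3LYP-D3(BJ)/def2-SVP in the gas phase.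

Is this transition state early, central or late? Early or late is judged here by the bond orders: on average the two forming bonds have come 45% of their way at the transition state (early under 40%, late over 60%), which makes it central; the place on the way, in per cent of the stretch, is a second measure. The path has a single stage.

The same pairs of atoms, C3 with C1 and O4 with C2, are the ones to look at once more. 99% into the stretch of the path in which the bonds change, the electronic energy at B3LYP-D3(BJ)/def2-SVP in the gas phase stands at 5.0 kcal/mol below the complex of the two partners; C3-C1 is 1.70 Å long (bond order 0.85), O4-C2 is 1.48 Å long (0.89).

The point at 99% of that stretch is not the path's end: its energy stands 4.0 kcal/mol above the minimum at the product end of the path.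

The calculation gives a reaction energy that comes to -9.0 kcal/mol in electronic energy between the minima at the two ends of the path at B3LYP-D3(BJ)/def2-SVP in the gas phase. With the geometries unchanged, a better level, ωB97M-V/def2-TZVP, gives this step a reaction energy of -18.7 kcal/mol.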